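Start with what sits at the reacting atoms, and read it off this drawing: `O=[N+]([O-])c1ccc([C:5]2=[CH:8][CH2:9][CH:10]=[CH:7][CH2:3]2)cc1>>O=[N+]([O-])c1ccc(-[c:5]2[cH:8][cH:9][cH:10][cH:7][cH:3]2)cc1.[H][H]`. The step drawn here, read from left to right, is a loss of dihydrogen from a cyclohexa-1,4-diene to an arene.

What does the reactant look like? It is a six-membered carbon ring with double bonds at C8-C5 and C7-C10, and with two methylene carbons, C3 and C9, standing opposite each other in the ring. What sits next to C3? Its ring neighbours are C5 and C7, and C5 carries a benzene ring with a nitro group at the position opposite the junction of the two rings. C7 carries one hydrogen. And next to C9? Its ring neighbours are C8 and C10, each with one hydrogen, and neither bears a substituent. C3 holds H3 and a second hydrogen, while C9 holds H9 and a second hydrogen.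

Which bonds change? Two bonds break, C3-H3 and H9-C9, and one forms, H9-H3. H3 and H9 leave as dihydrogen, the second product, and each of C3 and C9 keeps one hydrogen. The main product is a biphenyl with the nitro group on its outer ring. C9-C8, C9-C10, C5-C3 and C3-C7 are drawn single in the reactant and gain double-bond character in the arene.

The structures are the gas-phase ones throughout, and a solvent model is laid on them in single-point calculations; the level is B3LYP-D3(BJ)/def2-SVP throughout, and the kind of energy is electronic; the zero of every barrier is the reactant at its lowest located minimum. For this step the calculation gives a barrier of 46.0 kcal/mol in a conductor-like polarizable continuum model of acetonitrile and of 46.2 kcal/mol in the SMD (solvation model based on density) continuum model of acetonitrile: the change of model shifts the barrier by +0.2 kcal/mol. With 117 steps of this class counted, the median of the shifts is +0.3 kcal/mol, and +0.2 kcal/mol to +0.3 kcal/mol is the span of eight in ten; this step, itself counted, lies at the lower edge of that span. As for a further step of this class, its barrier in the conductor-like model of acetonitrile plus 0.3 kcal/mol stands for the one in the SMD model of acetonitrile; the margin that goes with the estimate is 0.1 kcal/mol (so far does the span reach from its median); the margin speaks of the shift alone and leaves open whether either model is right. This step's barrier by the rule is 46.0 kcal/mol plus 0.3 kcal/mol, which is 46.3 kcal/mol; the calculation in the SMD model of acetonitrile gives 46.2 kcal/mol; the gap, 0.1 kcal/mol, lies inside the margin; had nothing been added, 0.2 kcal/mol would lie between the two.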